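In `COC(=O)[N-:9]/[N+:6](C)=[N:7]/C.CC(=O)O[CH:4]=[CH2:3]>>COC(=O)[N:9]1[N:6](C)[N:7](C)[C@@H:4](OC(C)=O)[CH2:3]1`, a methoxycarbonyl group sits on N9, a methyl group on each of N6 and N7, and an acetoxy group on C4; C3 carries two hydrogens and no other group. The step drawn here, read from left to right, is a 1,3-dipolar cycloaddition of an azimine to an alkene.

What is each molecule? The azimine `C/[N:7]=[N+:6](\C)[N-:9]C(=O)OC` is an open chain of three nitrogens, N9, N6 and N7, with N6 in the middle and N9 and N7 at the ends. As drawn, N9 bears the negative formal charge and N6 the positive one, so the molecule is neutral overall. N6 is joined to N7 by a double bond and to N9 by a single bond. The carbonyl carbon of the methoxycarbonyl group is bonded directly to N9. The alkene `[CH2:3]=[CH:4]OC(C)=O` is vinyl acetate. C4 is doubly bonded to C3, and it also bears one hydrogen and the acetoxy oxygen, which links it to the carbonyl carbon of the acetate.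

Which end of the chain meets which carbon? N7 bonds to C4, the carbon with the acetoxy group, and N7-C4 is a new bond. N9 bonds to C3, the methylene end, and N9-C3 is the other new bond. Two bonds form. N7-N6 drops to a single bond, and C4-C3 drops to a single bond.

What shape does the transition state have? At the saddle point the five reacting atoms N9, N6, N7, C4 and C3 form a ring, and the arrangement is exo.

What is new in the product? The product `COC(=O)[N:9]1[CH2:3][C@H:4](OC(C)=O)[N:7](C)[N:6]1C` holds a saturated five-membered ring of three nitrogens and two carbons, and its formal charges are gone. C4 now bears N7, the acetoxy group and one hydrogen, and it is a stereocentre. C3 is a ring methylene bonded to N9.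

Electronic energies in the gas phase, barriers from the separated molecules; both levels on geometries from B3LYP-D3(BJ)/def2-SVP. 9.2 kcal/mol at M06-2X/def2-TZVP, 9.0 kcal/mol at ωB97M-V/def2-TZVP: this step's barrier moves by -0.2 kcal/mol between the two. For that change the class's median is -0.6 kcal/mol over 154 steps computed alike; eight of ten lie between -1.4 kcal/mol and +0.2 kcal/mol; this step lies inside that span. A next step of this class computed alike: its barrier at M06-2X/def2-TZVP plus the class's median, give or take 0.8 kcal/mol, is what to expect at ωB97M-V/def2-TZVP: it held in eight of ten or more of these steps. For this step too the sum came within the allowance: 8.6 kcal/mol, 0.4 kcal/mol from its barrier at ωB97M-V/def2-TZVP.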